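Student: Which number should I call the barrier of this step?

Tutor: Several numbers have a claim to that name, so let us begin with the drawing: `F/[CH:6]=[CH:5]/[CH:7]=[CH2:1].COC(=O)C[CH:3]=[O:9]>>COC(=O)C[C@@H:3]1[C@@H:6](F)[CH:5]=[CH:7][CH2:1][O:9]1`. Fluorine sits on C6, at one end of the four-carbon chain, and C1 is the methylene at the other end. In the second molecule, the aldehyde carbon C3 carries a methylene group that leads on to the methyl ester group, and O9 is the aldehyde oxygen. Two bonds form, C6-C3 and C1-O9. C6-C5 drops to a single bond, C7-C1 drops to a single bond, C3-O9 drops to a single bond, and C5-C7 rises to a double bond. The product is a six-membered ring holding one oxygen. As drawn, from left to right, this step is a hetero-Diels-Alder reaction of a diene with a heterodienophile.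

From the structures alone, a forecaster would reason as follows. The forecaster reasoned that the fluorine on C6 would neither strongly activate nor strongly deactivate the diene. The forecaster judged that the ester-bearing chain would make C3 a slightly better acceptor than the carbon of a plain alkyl aldehyde. The forecaster expected a carbonyl to be a weaker partner than an alkene, since the strong carbon-oxygen double bond would not be repaid by the new single bond. It expected a barrier above that of an all-carbon analogue. For the overall change, the forecaster reasoned that three pi bonds would give way to two sigma bonds and one new pi bond. The forecaster thought that fluorine would prefer its new saturated carbon to its old alkene carbon. It expected a clearly downhill step.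

Now we need a convention: unless something else is named, an energy here is an electronic energy at ωB97M-V/def2-TZVP on geometries from B3LYP-D3(BJ)/def2-SVP in the gas phase and a barrier is counted from the separated molecules. The saddle point is exo, with the reacting atoms in a ring of six atoms. The calculation finds a 23.6 kcal/mol barrier in electronic energy above the separated molecules at ωB97M-V/def2-TZVP//B3LYP-D3(BJ)/def2-SVP in the gas phase. The blind forecast of 27.0 kcal/mol for the barrier in electronic energy above the separated molecules at ωB97M-V/def2-TZVP//B3LYP-D3(BJ)/def2-SVP in the gas phase turned out 3.4 kcal/mol too high.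

That is only the bare electronic energy. Zero-point energy is the vibrational energy that a molecule keeps even in its lowest vibrational state. With it included, the step shows a 26.1 kcal/mol barrier in electronic energy with zero-point energy above the separated molecules at ωB97M-V/def2-TZVP//B3LYP-D3(BJ)/def2-SVP in the gas phase. Next comes a 24.9 kcal/mol barrier in enthalpy above the separated molecules at ωB97M-V/def2-TZVP//B3LYP-D3(BJ)/def2-SVP in the gas phase. Free energy gives a 40.4 kcal/mol barrier in free energy (harmonic, 1 atm) above the separated molecules at ωB97M-V/def2-TZVP//B3LYP-D3(BJ)/def2-SVP in the gas phase. Changing the treatment of the low modes yields a 40.6 kcal/mol barrier in free energy (low modes after Grimme, 1 atm) above the separated molecules at ωB97M-V/def2-TZVP//B3LYP-D3(BJ)/def2-SVP in the gas phase. The standard state comes at the end of this series, with a 38.5 kcal/mol barrier in free energy (harmonic, 1 M) above the separated molecules at ωB97M-V/def2-TZVP//B3LYP-D3(BJ)/def2-SVP in the gas phase and a 38.7 kcal/mol barrier in free energy (low modes after Grimme, 1 M) above the separated molecules at ωB97M-V/def2-TZVP//B3LYP-D3(BJ)/def2-SVP in the gas phase.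

Now hold the structures still and change the method instead. With the saddle point and the minima on both sides kept as optimised at B3LYP-D3(BJ)/def2-SVP, the barrier in electronic energy above the separated molecules in the gas phase comes to 16.4 kcal/mol at B3LYP-D3(BJ)/def2-SVP, 22.1 kcal/mol at B3LYP-D3(BJ)/def2-TZVP, 15.0 kcal/mol at PBE0-D3(BJ)/def2-SVP, 20.5 kcal/mol at ωB97X-D/def2-SVP and 23.6 kcal/mol at ωB97M-V/def2-TZVP. Take the shifts one at a time. Set against B3LYP-D3(BJ)/def2-SVP, B3LYP-D3(BJ)/def2-TZVP//B3LYP-D3(BJ)/def2-SVP raises the barrier, counted from the separated molecules, by 5.7 kcal/mol; both barriers are in electronic energy in the gas phase. Then, set against B3LYP-D3(BJ)/def2-SVP, PBE0-D3(BJ)/def2-SVP//B3LYP-D3(BJ)/def2-SVP lowers the barrier, counted from the separated molecules, by 1.4 kcal/mol; both barriers are in electronic energy in the gas phase. And set against B3LYP-D3(BJ)/def2-SVP, ωB97X-D/def2-SVP//B3LYP-D3(BJ)/def2-SVP raises the barrier, counted from the separated molecules, by 4.1 kcal/mol; both barriers are in electronic energy in the gas phase.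

Where does the step lead? The path ends with a reaction energy of -26.7 kcal/mol in electronic energy between the minima at the two ends of the path at ωB97M-V/def2-TZVP//B3LYP-D3(BJ)/def2-SVP in the gas phase. The same path has a reaction energy of -23.3 kcal/mol in electronic energy between the minima at the two ends of the path at B3LYP-D3(BJ)/def2-SVP in the gas phase. The two sides show a reaction energy of -29.4 kcal/mol in electronic energy between the separate, relaxed molecules of the two sides at ωB97M-V/def2-TZVP//B3LYP-D3(BJ)/def2-SVP in the gas phase. The blind forecast of -22.0 kcal/mol for the reaction energy in electronic energy between the separate, relaxed molecules of the two sides at ωB97M-V/def2-TZVP//B3LYP-D3(BJ)/def2-SVP in the gas phase turned out 7.4 kcal/mol too high.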